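What happens to the atoms when this silyl azide meets this alkyne, and how high is the climb?

Let us write the step down and read it: `C[Si](C)(C)[N:7]=[N+:5]=[N-:4].Clc1ccc([C:2]#[CH:8])cc1>>C[Si](C)(C)[n:7]1[n:5][n:4][cH:8][c:2]1-c1ccc(Cl)cc1`. On the left, the azide is a chain of three nitrogen atoms. N7 carries the trimethylsilyl group, N5 in the middle has a formal plus charge, and N4 at the end has a formal minus charge and carries no group at all. The alkyne has two carbon atoms joined by a triple bond, C2-C8. C2 carries the benzene ring with its chlorine in the para position, and C8 carries only a hydrogen. On the right, two new bonds appear, N7-C2 and N4-C8. The product as drawn holds a ring of five atoms, with N7, N5, N4, C8 and C2 in that sequence around it. The trimethylsilyl group stays on N7 and the chlorophenyl ring stays on C2, so the two atoms that bear groups end up as neighbours in the ring, while N5 and N4 carry none and C8 keeps its hydrogen.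

The step drawn here, read from left to right, is a 1,3-dipolar cycloaddition of an azide to an alkyne.

Along the path the bonds change in one stage. Two things remain to be read from the calculation: the height of the path and the place of its transition state.

For the numbers along the path, unless something else is named, an energy here is an electronic energy at B3LYP-D3(BJ)/def2-SVP in the gas phase and a barrier is counted from the complex of the two partners. Bonds get numbers too: the charges are IAO charges and the bond orders are of Wiberg's kind, in the IAO basis.

Take the pair N7 and C2 and the pair N4 and C8, the atoms of the two new bonds. The point at 2% of the stretch of the path in which the bonds change has an electronic energy at B3LYP-D3(BJ)/def2-SVP in the gas phase of 14.7 kcal/mol above the complex of the two partners, with 2.47 Å for N7-C2 (bond order 0.07), 2.42 Å for N4-C8 (0.08).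

Where does the transition state lie? 32% of the stretch of the path in which the bonds change lies before the transition state.

How high does the path stand there? The calculation finds a barrier of 23.0 kcal/mol at B3LYP-D3(BJ)/def2-SVP in the gas phase, in electronic energy, above the complex of the two partners. Beside it stands a barrier of 27.0 kcal/mol at ωB97M-V/def2-TZVP//B3LYP-D3(BJ)/def2-SVP in the gas phase, in electronic energy, above the complex of the two partners.

How far have the bond changes come at that point? Judged by how far the bond changes have come at the transition state, 24% on average (under 40% early, over 60% late), the transition state is early; the per cent of the stretch says where it lies on the way, which is another measure.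

Look again at N7 with C2 and at N4 with C8. The point at 76% of the stretch of the path in which the bonds change has an electronic energy at B3LYP-D3(BJ)/def2-SVP in the gas phase of 13.4 kcal/mol below the complex of the two partners, with 1.79 Å for N7-C2 (bond order 0.85), 1.53 Å for N4-C8 (1.07). The path goes on beyond the point at 76% of that stretch: the energy there is still 44.1 kcal/mol above the minimum at the product end of the path. The step as drawn has a -57.5 kcal/mol reaction energy at B3LYP-D3(BJ)/def2-SVP in the gas phase, in electronic energy, between the minima at the two ends of the path.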